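`O=C(c1cc[c:4](-[c:2]2[n:1][o:9][c:5](=O)[o:3]2)s1)C(F)(F)F`

C4 is a ring carbon of a thiophene, bonded to the sulfur, and the other carbon beside that sulfur bears a trifluoroacetyl group. C2, joined to C4, belongs to a five-membered ring that runs C2, N1, O9, C5, O3. C5 also carries a carbonyl oxygen outside the ring. The reaction as drawn is `O=C(c1cc[c:4](-[c:2]2[n:1][o:9][c:5](=O)[o:3]2)s1)C(F)(F)F>>O=C(c1cc[c:4]([N:1]=[C:2]=[O:3])s1)C(F)(F)F.O=[C:5]=[O:9]`.

The step drawn here, read from left to right, is a loss of carbon dioxide from a dioxazolone to an isocyanate (the Lossen type).

Reading across the arrow, C4-N1 forms, and C4-C2, N1-O9 and C5-O3 break. C5 leaves with O9 and its carbonyl oxygen as carbon dioxide, and C2 stays with N1 and O3 in the isocyanate.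

The forecaster reasoned that the loss of a weak nitrogen-oxygen bond would make the step strongly downhill. It expected the expulsion of a very stable triatomic and the creation of strong multiple bonds to add to that. The forecaster judged that the barrier would depend on how well the migrating group supports an electron-deficient nitrogen. It reasoned that the thiophene should be a good migrator, while the trifluoroacetyl group should drain density from it. The forecaster thought the two effects would partly cancel and leave something like a plain aryl. It concluded that such a ring would need sustained heating.

Energies are given in electronic energy at ωB97M-V/def2-TZVP//B3LYP-D3(BJ)/def2-SVP in the gas phase and a barrier is counted from the reactant at its lowest located minimum, unless something else is named. The calculation finds a barrier that comes to 43.7 kcal/mol above the reactant at its lowest located minimum, in electronic energy at ωB97M-V/def2-TZVP//B3LYP-D3(BJ)/def2-SVP in the gas phase. On the height of this climb, the blind forecast of 35.0 kcal/mol for the barrier in electronic energy above the reactant at its lowest located minimum at ωB97M-V/def2-TZVP//B3LYP-D3(BJ)/def2-SVP in the gas phase was 8.7 kcal/mol too low.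

The path itself offers a second starting point for the count, with a barrier that comes to 43.8 kcal/mol above the minimum at the reactant end of the path, in electronic energy at ωB97M-V/def2-TZVP//B3LYP-D3(BJ)/def2-SVP in the gas phase.

The next question is what other levels give on the same structures. On the geometries optimised at B3LYP-D3(BJ)/def2-SVP, the saddle point's and those of the minima on both sides, the barrier in electronic energy above the reactant at its lowest located minimum in the gas phase comes to 41.2 kcal/mol at B3LYP-D3(BJ)/def2-SVP, 40.8 kcal/mol at B3LYP/6-31G(d), 45.4 kcal/mol at M06-2X/6-311+G(d,p), 47.9 kcal/mol at ωB97X-D/def2-SVP and 43.7 kcal/mol at ωB97M-V/def2-TZVP. Shifts against the geometry's own level can be taken one at a time. With B3LYP-D3(BJ)/def2-SVP as the reference, M06-2X/6-311+G(d,p)//B3LYP-D3(BJ)/def2-SVP gives a barrier, counted from the reactant at its lowest located minimum, that is 4.2 kcal/mol higher, in electronic energy in the gas phase. In the same way, with B3LYP-D3(BJ)/def2-SVP as the reference, ωB97X-D/def2-SVP//B3LYP-D3(BJ)/def2-SVP gives a barrier, counted from the reactant at its lowest located minimum, that is 6.7 kcal/mol higher, in electronic energy in the gas phase. For the remaining comparison, with B3LYP-D3(BJ)/def2-SVP as the reference, B3LYP/6-31G(d)//B3LYP-D3(BJ)/def2-SVP moves the barrier, counted from the reactant at its lowest located minimum, by no more than 0.4 kcal/mol, in electronic energy in the gas phase: the two values count as about the same.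

Four continuum treatments of the medium come last. Going from the gas phase to a conductor-like polarizable continuum model of acetonitrile at B3LYP-D3(BJ)/def2-SVP, in electronic energy, moves the barrier, counted from the reactant at its lowest located minimum, by 0.4 kcal/mol: the two values count as about the same. Likewise, going from the gas phase to the SMD (solvation model based on density) continuum model of acetonitrile at B3LYP-D3(BJ)/def2-SVP, in electronic energy, moves the barrier, counted from the reactant at its lowest located minimum, by 0.4 kcal/mol: the two values count as about the same. The other solvent comes next, and going from the gas phase to a conductor-like polarizable continuum model of toluene at B3LYP-D3(BJ)/def2-SVP, in electronic energy, moves the barrier, counted from the reactant at its lowest located minimum, by 0.2 kcal/mol: the two values count as about the same. In the same way, going from the gas phase to the SMD (solvation model based on density) continuum model of toluene at B3LYP-D3(BJ)/def2-SVP, in electronic energy, moves the barrier, counted from the reactant at its lowest located minimum, by 0.2 kcal/mol: the two values count as about the same.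

The step ends with a -41.8 kcal/mol reaction energy between the minima at the two ends of the path, in electronic energy at ωB97M-V/def2-TZVP//B3LYP-D3(BJ)/def2-SVP in the gas phase. The geometry's own level gives a -47.2 kcal/mol reaction energy between the minima at the two ends of the path, in electronic energy at B3LYP-D3(BJ)/def2-SVP in the gas phase. The two sides show a -39.3 kcal/mol reaction energy between the separate, relaxed molecules of the two sides, in electronic energy at ωB97M-V/def2-TZVP//B3LYP-D3(BJ)/def2-SVP in the gas phase. The blind forecast of -55.0 kcal/mol for the reaction energy in electronic energy between the separate, relaxed molecules of the two sides at ωB97M-V/def2-TZVP//B3LYP-D3(BJ)/def2-SVP in the gas phase was 15.7 kcal/mol too low.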